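`C[N+:9](C)([CH2:8][CH:1]=[CH2:7])[O-:4]`

Reacting atoms as drawn: N9 carries two methyl groups, the oxide oxygen O4 and an allyl chain, and that chain runs from the methylene C8 on N9 through the methine C1 to the terminal methylene C7. The step as drawn is `C[N+:9](C)([CH2:8][CH:1]=[CH2:7])[O-:4]>>C[N:9](C)[O:4][CH2:7][CH:1]=[CH2:8]`. The step drawn here, read from left to right, is a [2,3]-Meisenheimer rearrangement of an allylic amine oxide. Left side: an amine oxide, formal plus on N9, formal minus on O4, with the double bond between C1 and C7 and a single bond between C1 and C8. Right side: a neutral hydroxylamine derivative, with no formal charges; O4 bears the allyl chain through C7, and C8 is now the terminal methylene. New on the product side: C7-O4, a bond between carbon and oxygen. Gone: C8-N9, the bond between carbon and nitrogen. C1-C8 rises to a double bond, and C7-C1 drops to a single bond. The energies are electronic, in the gas phase; each reaction energy is taken between the reactant and the product, each at its lowest located minimum; only the level of the energy changes: the geometries are those of B3LYP-D3(BJ)/def2-SVP. At B3LYP-D3(BJ)/def2-SVP this step's reaction energy is -15.4 kcal/mol; at B3LYP-D3(BJ)/def2-TZVP it is -11.1 kcal/mol; that is a shift of +4.3 kcal/mol. Within the class, over 33 counted steps, the median shift is +3.7 kcal/mol, with eight of ten between +2.6 kcal/mol and +4.3 kcal/mol; among those counted, this step lies at the upper end of that span. As to a further step of the class, the class's rule gives its reaction energy at B3LYP-D3(BJ)/def2-TZVP as the one at B3LYP-D3(BJ)/def2-SVP plus 3.7 kcal/mol; the margin is 1.1 kcal/mol, as far as that span reaches from the median; what the margin covers is the shift's spread among the counted steps, not the error of either level. Worked on this step, -15.4 kcal/mol plus 3.7 kcal/mol makes -11.7 kcal/mol; at B3LYP-D3(BJ)/def2-TZVP the calculation gives -11.1 kcal/mol; the difference, 0.6 kcal/mol, is inside the margin.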